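`CC(=O)[N-:9]/[N+:2](C)=[N:1]/C(F)F.CS[C:3]#[CH:5]>>CS[C:3]1=[CH:5][N:1](C(F)F)[N:2](C)[N:9]1C(C)=O`

`CC(=O)[N-:9]/[N+:2](C)=[N:1]/C(F)F.Br[C:3]#[CH:5]>>CC(=O)[N:9]1[N:2](C)[N:1](C(F)F)[CH:5]=[C:3]1Br`

The two reactions drawn here belong to one class: read from left to right, each is a 1,3-dipolar cycloaddition of an azimine to an alkyne.

Both the methylthio member and the bromo member start from the same azimine, a chain of three nitrogen atoms. N9 carries the formal negative charge and an acetyl group. N2, the central atom, carries the formal positive charge and a methyl group. N1, doubly bonded to N2, carries a difluoromethyl group. The partner in each case is a terminal alkyne, with a hydrogen on C5 and a substituent on C3. The same two bonds form in both reactions: N1-C5 and N9-C3. No bond breaks as drawn. N1-N2 drops to a single bond, and C5-C3 is a triple bond in the alkyne and a double bond in the product. The one group that is changed sits on C3: a methylthio group, attached through sulfur, in the methylthio member, and a bromine atom in the bromo member. C3 gains a bond to N9, so the changed group stands directly on a reacting atom. Each product is a neutral five-membered ring of N9, N2, N1, C5 and C3, with its double bond between C5 and C3. The acetyl, methyl and difluoromethyl groups stay on their nitrogen atoms.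

A barrier means, for both members, the height above the separated molecules; at 1.0 kcal/mol or less a gap counts as too close to call; the energies in both media rest on the geometries optimised in the gas phase; every barrier below is an electronic energy at B3LYP-D3(BJ)/def2-SVP.

In the gas phase one finds a barrier of 6.2 kcal/mol for the methylthio member and of 8.7 kcal/mol for the bromo member: the methylthio member has the lower one, by 2.5 kcal/mol.

In a conductor-like polarizable continuum model of toluene, the methylthio member has a barrier of 7.5 kcal/mol and the bromo member one of 9.8 kcal/mol: the two lie 2.3 kcal/mol apart, and the methylthio member has the lower barrier.

Between the gas phase and the conductor-like model of toluene the two barriers move by +1.3 kcal/mol (the methylthio member) and +1.1 kcal/mol (the bromo member); the bromo member's barrier less the methylthio member's makes a gap of +2.5 kcal/mol before the change and of +2.3 kcal/mol after, a move of 0.2 kcal/mol.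

Over 532 counted pairs, made of 359 reactions of this class, the median size of a barrier's move is 2.0 kcal/mol, that of a gap's move 0.6 kcal/mol; 1.2 kcal/mol or less holds for eight of ten gaps; among the 355 pairs with a called gap in the gas phase the order is the same in the conductor-like model of toluene for 325, the other way round for 2 and too close to call for 28; this pair is among those counted.

Turning to a further pair of the class, take the gap in the gas phase as the estimate of the gap in the conductor-like model of toluene, usually to within 1.2 kcal/mol; the barriers themselves move at least twice as far: 2.0 kcal/mol in the median against 0.6 kcal/mol; these numbers are on the change of medium alone, not on how true the continuum model is.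

For this pair the gap's move is 0.2 kcal/mol: within the 1.2 kcal/mol of eight in ten; the pair's order holds: the methylthio member has the lower barrier in the gas phase and in the conductor-like model of toluene.

How often such an estimate holds was counted on some computed cases of the class; for further cases it may hold less often.

Outside that comparison, on the same geometries, the more reliable ωB97M-V/def2-TZVP gives gas-phase barriers of 13.6 kcal/mol for the methylthio member and 15.9 kcal/mol for the bromo member.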